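In `[CH2:9]=[S+:4][O-:8].C[C:1](C)=[CH:5]C(F)(F)F>>C[C:1]1(C)[O:8][S:4][CH2:9][C@@H:5]1C(F)(F)F`, the bonds to make are C9-C5 and O8-C1, while C9-S4 drops to a single bond and C5-C1 drops to a single bond. As drawn, from left to right, this step is a 1,3-dipolar cycloaddition of a sulfine (a thiocarbonyl oxide) to an alkene. The sulfine `[CH2:9]=[S+:4][O-:8]` is a chain of three atoms: the methylene carbon C9 is double-bonded to S4, which carries a formal positive charge, and S4 is singly bonded to O8, which carries a formal negative charge. The alkene `C[C:1](C)=[CH:5]C(F)(F)F` has C1 at one end of its double bond, bearing two methyl groups, and C5 at the other, bearing one hydrogen and the trifluoromethyl group. No bond is gone outright in the drawing. The new C9-C5 bond joins the methylene end of the sulfine to the carbon with the trifluoromethyl group. The new O8-C1 bond joins the oxygen to the carbon with the two methyl groups. The product `C[C:1]1(C)[O:8][S:4][CH2:9][C@@H:5]1C(F)(F)F` is a neutral five-membered ring made of O8, S4, C9, C5 and C1. In that ring S4 has two single bonds, one to O8 and one to C9, and C5 is a stereocentre drawn with one configuration. The comparison is of electronic energies in the gas phase; each reaction energy is taken between the separate, relaxed molecules of the two sides; one set of geometries, optimised at B3LYP-D3(BJ)/def2-SVP, serves both levels. From B3LYP-D3(BJ)/def2-SVP to ωB97M-V/def2-TZVP this step's reaction energy goes from -48.2 kcal/mol to -38.6 kcal/mol; that is a shift of +9.6 kcal/mol. Within the class, over 512 counted steps, the median shift is +8.1 kcal/mol and eight of ten fall between +6.5 kcal/mol and +9.6 kcal/mol; this step, one of those counted, lies at the upper end of that span. For a further step in this class, add 8.1 kcal/mol to the value at B3LYP-D3(BJ)/def2-SVP, and the result estimates that step's reaction energy at ωB97M-V/def2-TZVP, usually to within 1.6 kcal/mol, that span's farthest reach from its median; that margin is on the change of level alone. For this step the rule yields -48.2 kcal/mol plus 8.1 kcal/mol, that is -40.1 kcal/mol, where ωB97M-V/def2-TZVP gives -38.6 kcal/mol; the two values lie 1.5 kcal/mol apart, inside the margin.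

How often such an estimate holds was counted on some computed cases of the class; for further cases it may hold less often.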